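`c1(S([NH:1][c:2]2c(c[n:5][n:4]2-[c:3]2[cH:7]ccc[c:9]2[Cl:6])C(NC(CC)CC)=O)(=O)=O)ccc(cc1)C`

The bond N4-C3 is the part that moves; it joins a five-membered pyrazole ring to a chlorine-bearing benzene ring. `c1(S([NH:1][c:2]2c(c[n:5][n:4]2-[c:3]2[cH:7]ccc[c:9]2[Cl:6])C(NC(CC)CC)=O)(=O)=O)ccc(cc1)C` The pyrazole ring holds N4 and N5 side by side, and N4 also lies beside C2. On the benzene ring, C3 sits between C7 and C9. N1 carries a sulfonyl group with a methyl-substituted benzene ring, and the ring carbon next to C2 carries an amide whose nitrogen bears a branched alkyl group. What happens here is the passage of two joined aromatic rings through a common plane. Of the four atoms beside the axis, C9 bears a chlorine, C7 bears a hydrogen, C2 bears a nitrogen substituent and N5 is bare. The neural network potential OrbMol v2 provided energies and structures. In the flat form C2 lines up with C7, and N5 with C9. Only this passage was computed, not the one that brings C2 past C9.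

The forecaster began from the substituted positions beside the moving bond, the sulfonamide nitrogen N1 on C2 and the chlorine on C9, and judged that the crowding held the rings well out of plane at the start, though not fully perpendicular. The bare N5 and the wider exterior angles of the five-membered ring were taken to relieve some of that contact. The forecaster reasoned that the bulky sulfonyl group could lean over the aryl face while its nitrogen hydrogen stayed directed toward the amide carbonyl on the neighbouring carbon. The specified flat form looked like the easier passage, as it kept the chlorine away from N1 and set it against the lone pair of N5 instead, at a moderate cost, while H7 pushing on N1 seemed a tighter contact that cost somewhat more. The forecaster allowed the sulfonamide to swing its sulfonyl group out of plane, the ring angles to splay and the bond N4-C3 to bend a little. Regained conjugation between the rings was judged to offset only a small part of the strain, and any favourable contact between the sulfonyl group and the aryl ring was thought to be disturbed. With only one real clash on each side and a forgiving five-membered ring, the barrier was forecast to be moderate.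

The calculation follows the turn across the saddle point to the end conformer. The potential imitates ωB97M-V in def2-TZVPD. The angle between the two ring planes moves from about 60° through 12° in the transition state to about 65°. On the twist at the start the forecaster named 70°, which is about 10° too wide. The torsion angle C2-N4-C3-C9 is 163° in the transition state. Before the turn N4-C3 is 1.42 Å, at the transition state 1.44 Å, after the turn 1.42 Å. Before the turn the angle N4-C3-C9 is 121°, at the saddle point 123°, after the turn 121°. Where C2 passes C7, the nearest approach is N1···H7 at 2.23 Å. Where N5 passes C9, the nearest approach is N5···Cl6 at 2.81 Å. Gas-phase electronic energy is meant, counted from the first minimum. The turn requires a climb of 13.3 kcal/mol to the saddle point. A single starting conformer lies behind the barrier. The end lies at 0.7 kcal/mol against the start, which counts as level. The guess for the barrier, 8.0 kcal/mol, turned out 5.3 kcal/mol too low.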